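Let us begin with what stands on the reacting atoms. In the diene `F[C:8]([CH:7]=[CH2:9])=[CH2:5]`, C8 bears the fluorine, and C5 and C9 are the two methylene ends. In the partner `O=C1CC[CH:6]=[C:1]1Br`, C1 bears the bromine and is joined to the carbonyl carbon of a five-membered ring, while C6 bears a hydrogen and a ring methylene.

We draw the step: `F[C:8]([CH:7]=[CH2:9])=[CH2:5].O=C1CC[CH:6]=[C:1]1Br>>O=C1CC[C@H:6]2[CH2:9][CH:7]=[C:8](F)[CH2:5][C@@:1]12Br`. Two bonds form, C9-C6 and C5-C1. C7-C8 rises to a double bond. C9-C7 drops to a single bond, C8-C5 drops to a single bond, and C6-C1 drops to a single bond. At the saddle point the reacting atoms form a ring of six atoms, and the approach is endo. In the product, C1 carries bromine and is shared by both rings.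

The saddle point and the minima on both sides were optimised at B3LYP-D3(BJ)/def2-SVP; every other level is a single point on those structures. For the energies we fix our convention: what follows is electronic energy at B3LYP-D3(BJ)/def2-SVP in the gas phase wherever nothing else is named, with each barrier counted from the separated molecules.

Now our questions. How does the barrier differ when we change only the basis set? What does a change to the other level, with its own name, do? And what is the share of the dispersion term?

We take the basis sets in turn. In the calculation, set against B3LYP-D3(BJ)/def2-SVP, B3LYP-D3(BJ)/6-31G(d)//B3LYP-D3(BJ)/def2-SVP moves the barrier, counted from the separated molecules, by 0.1 kcal/mol, which counts as about the same, both in electronic energy in the gas phase. For the next basis set, set against B3LYP-D3(BJ)/def2-SVP, B3LYP-D3(BJ)/def2-TZVP//B3LYP-D3(BJ)/def2-SVP raises the barrier, counted from the separated molecules, by 4.7 kcal/mol, both in electronic energy in the gas phase. Then the remaining level: set against B3LYP-D3(BJ)/def2-SVP, M06-2X/6-31G(d)//B3LYP-D3(BJ)/def2-SVP raises the barrier, counted from the separated molecules, by 3.0 kcal/mol, both in electronic energy in the gas phase. As for the dispersion term, at B3LYP-D3(BJ)/def2-SVP, in electronic energy, the D3(BJ) dispersion term lowers the barrier, counted from the separated molecules, by 11.9 kcal/mol.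

With the shifts on the board, we write the barriers themselves beside them: keeping the structures of the saddle point and of the minima on both sides as B3LYP-D3(BJ)/def2-SVP gave them, the barrier in electronic energy above the separated molecules in the gas phase is 13.3 kcal/mol at B3LYP-D3(BJ)/def2-SVP, 25.2 kcal/mol at B3LYP/def2-SVP, 13.2 kcal/mol at B3LYP-D3(BJ)/6-31G(d), 18.0 kcal/mol at B3LYP-D3(BJ)/def2-TZVP and 16.3 kcal/mol at M06-2X/6-31G(d).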